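How high is the barrier for this step, and how long are the two changing bonds at its transition state?

Let us begin with what the forecaster could see, and what it could not. The forecaster could see the structures, the bonds that change, the level and the medium. It could see no number of the calculation. You can look at the same drawing: `CC[N:6]([C@H]1CN([C@H]1C)c1cc2c(cc1F)c(=O)c(cn2C1CC1)C(=O)O)CCC[CH2:7][Br:1]>>c1c(c(c2c(n1C1CC1)cc(c(F)c2)N1[C@@H](C)[C@H](C1)[N+:6]1(CC)CCC[CH2:7]1)=O)C(O)=O.[Br-:1]`

Read it slowly. One amine nitrogen in the reactant carries an ethyl group, a chain of four carbons with bromine on its terminal carbon, and a carbon of a four-membered ring. The product holds a new five-membered ring around a positively charged nitrogen, and bromide stands as a separate ion. N6-C7 forms and C7-Br1 breaks. In kind, the step is a displacement of bromide by an amine of the same chain, which closes a ring.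

Now follow the forecaster's thinking. The forecaster reasoned that two uncharged ends would have to separate charge in the gas phase. It thought this would be the main cost in the barrier. It assumed that the ethyl group and the ring carbon on N6 would add some further cost. The forecaster reasoned that the tether would spare nearly all the penalty of bringing two molecules together. It pictured the attack at C7 as bent away from a straight line, and it judged that this would add a small cost. For the geometry, the forecaster expected a late transition state on the same grounds. It expected C7-Br1 to be strongly stretched, with bromide carrying much of the negative charge. It expected N6-C7 to be fairly short. It also expected that bond to stay clearly longer than a finished one on account of the groups on N6 and the tether.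

Now we can take the calculation one item at a time. Behind both geometries and energies stands OrbMol v2, a neural network potential. For the energies, counting starts at the minimum at the start of the path, with gas-phase free energy (low modes after Grimme, at 298 K and 1 atm). The step as a whole comes with a 1.9 kcal/mol reaction energy between the minima at either end, the products staying together as an ion pair. The ring closure has a barrier of 26.8 kcal/mol. The blind guess of 22.0 kcal/mol for the barrier was 4.8 kcal/mol too low. The path was traced from one initial conformer.

Then come the two bonds, one at a time. For how far each has changed, Wiberg bond orders are those of GFN2-xTB. Take N6-C7, the bond that forms, and look at the finished ring. The product has N6-C7 of length 1.53 Å at the product end. The transition state has N6-C7 at 1.98 Å at the saddle. The forecast of 2.08 Å for N6-C7 ended up 0.10 Å too long. That same structure has N6-C7 with a bond order of 0.37.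

C7-Br1, the bond that breaks, comes next. The reactant has C7-Br1 measuring 1.95 Å at the reactant end. The transition state has C7-Br1 with a bond order of 0.51 at the transition state, and the same structure has C7-Br1 at 2.53 Å at the transition state. The forecast of 2.55 Å for C7-Br1 turned out 0.02 Å too long. The potential was trained to match ωB97M-V in def2-TZVPD. The uphill reaction energy belongs to the gas phase. A polar solvent stabilises the ammonium and bromide ions, and there such a ring closure runs downhill.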